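A: The forecaster saw the structures, the bonds that change, the level and the medium. It saw no number of the calculation. The drawing in front of it was `COC(=O)[C:6]1=[C:5](c2cc(F)cc(F)c2)[C@@H:2]2O[C@H:9]1[CH:7]=[CH:8]2>>COC(=O)[c:6]1[c:5](-c2cc(F)cc(F)c2)[cH:2]o[cH:9]1.[CH:8]#[CH:7]`.

B: What can be read off that drawing?

A: Three bridges join the bridgeheads C2 and C9: the oxygen, the C7-C8 unit and the C5-C6 unit. C5 carries the difluorophenyl group, and C6 carries the ester group. C2-C8 and C9-C7 break, and the alkyne leaves with C7 and C8. The furan of the product holds C2, C5, C6, C9 and the oxygen.

B: And the name of the step?

A: The step drawn here, read from left to right, is a retro-Diels-Alder loss of an alkyne from a 7-oxanorbornadiene to a furan.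

B: What did the forecaster make of the height of the climb?

A: It reasoned that a bare alkyne would bring no substituents to help its departure. The forecaster argued that the gain of the furan ring would offset part of the cost. It expected the ester group and the aryl group to extend conjugation in the forming ring. It thought the ester group should bring the barrier down a little from that of the unsubstituted parent.

B: And the shape of the saddle point?

A: The forecaster reasoned that the two breaking bonds looked alike and should reach nearly the same length. It expected C9-C7 to be a little shorter than C2-C8. It reasoned that the ester end should trail slightly. The forecaster concluded that the transition state should sit centrally between reactant and products. It pictured both bonds stretched and still partly there.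

B: Then to the calculation. What are its terms?

A: Energies are given in free energy (harmonic, 1 M) at B3LYP-D3(BJ)/def2-TZVP//B3LYP-D3(BJ)/def2-SVP in the gas phase, unless something else is named, and a barrier is counted from the reactant at its lowest located minimum.

B: How do the two ends of the step compare?

A: They are separated by a reaction energy of 0.3 kcal/mol in free energy (harmonic, 1 M) between the separate, relaxed molecules of the two sides at B3LYP-D3(BJ)/def2-TZVP//B3LYP-D3(BJ)/def2-SVP in the gas phase.

B: How high is the climb between them?

A: On the geometries optimised at B3LYP-D3(BJ)/def2-SVP, the saddle point's and those of the minima on both sides, the barrier in free energy (harmonic, 1 M) above the reactant at its lowest located minimum in the gas phase comes to 34.6 kcal/mol at B3LYP-D3(BJ)/def2-SVP, 37.0 kcal/mol at B3LYP/6-31G(d), 37.8 kcal/mol at M06-2X/6-31G(d), 40.8 kcal/mol at ωB97X-D/def2-SVP and 33.0 kcal/mol at B3LYP-D3(BJ)/def2-TZVP. The blind forecast of 29.0 kcal/mol for the barrier in free energy (harmonic, 1 M) above the reactant at its lowest located minimum at B3LYP-D3(BJ)/def2-TZVP//B3LYP-D3(BJ)/def2-SVP in the gas phase lies 4.0 kcal/mol under the calculated value.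

B: What kind of saddle point stands at the top?

A: It has a single imaginary frequency of 559i cm-1, and the path has a single stage.

B: Take the bridge bonds one at a time. What about C2-C8?

A: The optimised structures have a C2-C8 distance of 1.55 Å at the reactant end of the path and a C2-C8 distance of 2.22 Å at the transition state. The forecast of 2.21 Å for C2-C8 is 0.01 Å shorter than the calculated value and counts as a hit.

B: And the other one?

A: For that bond the path has a C9-C7 distance of 1.55 Å at the reactant end of the path and a C9-C7 distance of 2.11 Å at the transition state. The forecast of 2.17 Å for C9-C7 is 0.06 Å longer than the calculated value and counts as a hit. Of the stretching of the two breaking bonds in the imaginary mode, C2-C8 makes up 45%.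

A: For the bonding itself, the charges are IAO charges and the bond orders are of Wiberg's kind, in the IAO basis, at B3LYP-D3(BJ)/def2-SVP.

B: What does the ring look like at the saddle point?

A: It has a bond order of 1.29 for C2-C5 at the transition state and a bond order of 1.26 for C6-C9, beside a bond order of 1.40 for C5-C6. The departing pair of carbons shows a bond order of 2.50 for C7-C8.

B: How far have the two breaking bonds come?

A: The bond order of C2-C8 at the transition state, 0.36, and that of C9-C7, 0.40, are about the same. C2-C8 stands at 63% of its change in bond order at the transition state, and C9-C7 stands at 59% of its change in bond order. The two breaking bonds have made 61% of their change in bond order on average. At the transition state, C2-C8 and C9-C7 are about equally far along, with a synchronicity of 0.96 at the transition state. The blind forecast that the transition state would be central does not hold: the transition state is late.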